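Note to self, read the drawing group by group: `C/[C:8](C[N:4]=[C:7]=O)=[CH:2]/N>>C[C:8]12C[N:4]1[C:7](=O)[CH:2]2N`. C8 carries a methyl group and a methylene arm, and that arm ends at N4. C2, across the double bond from C8, carries one hydrogen and an amino group. N4 is the nitrogen of an isocyanate group, double-bonded to C7, and C7 is double-bonded in turn to its oxygen. A class here gathers steps in which the same bonds change; in this step a carbon-carbon bond forms, a carbon-nitrogen bond forms, a carbon-carbon double bond becomes a single bond and a carbon-nitrogen double bond becomes a single bond; its fellow members are steps that start from one molecule, from a public data set, recomputed here. For the class it counts which bonds change and which of them share an atom, nothing else in the molecule; no member has more than 9 non-hydrogen atoms.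

The reactant is an open-chain enamine, with the isocyanate group tethered through the methylene arm to the alkene carbon C8. In this step C2-C7 forms, joining the amino-bearing alkene carbon to the isocyanate carbon. C8-N4 forms as well, joining the methyl-bearing alkene carbon to the isocyanate nitrogen. C8-C2 drops to a single bond, and N4-C7 drops to a single bond. New in the product is a fused bicycle built on the C8-N4 bond: a three-membered ring of C8, the methylene carbon and N4, and a four-membered lactam ring of C8, C2, C7 and N4. C8 now bears the methyl group, the methylene carbon, N4 and C2. N4 now bears three ring bonds, and C7 is the lactam carbonyl carbon.

Measured from the minimum at the reactant end of the path, the two barriers share one level, B3LYP-D3(BJ)/def2-SVP in the gas phase, which also gave geometries and harmonic frequencies; in this class one molecule passes through the saddle point. A barrier with zero-point energy is the electronic barrier plus the change in the energy that vibrations retain at absolute zero. This step's barrier is 58.5 kcal/mol in electronic energy and 57.8 kcal/mol with zero-point energy: a correction of -0.7 kcal/mol. Four in five of 77 counted steps of the class show a correction from -2.8 kcal/mol to -0.5 kcal/mol, median -1.9 kcal/mol; this step's correction lies inside that range. To estimate a further step of this class, take 1.9 kcal/mol off its electronic barrier and expect to be within 1.4 kcal/mol, as for at least four in five counted steps. Applied here the rule yields 56.6 kcal/mol, the calculation 57.8 kcal/mol; that leaves 1.2 kcal/mol, which is inside the margin.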